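What did the forecaster have in hand? Only the drawn structures, the bonds that change, the method and the medium. No length, no energy, no bond order from any calculation. I want to stand where it stood before I look at anything else.

The two reactants are `N[C:1](O)=[CH2:8]` and `C=[C:5](C)[NH2:4]`. The product is `C=[C:5](C)[CH2:8][C:1](N)(O)[NH2:4]`. I read the changes off the drawings. C5-C8 forms. N4-C1 forms. C5-N4 breaks. C1-C8 drops to a single bond. The four reacting atoms C5, C8, C1 and N4 make a ring of four atoms at the transition state. In the product C1 carries two amino groups and a hydroxyl group, and C5 keeps its methyl group and its methylene group.

Now the forecast. The forecaster pictured one four-centre transfer of the amino group. It reasoned that a closed array of four atoms is poorly matched in its orbitals, so the barrier should be well above that of a plain polar addition. The forecaster thought that C1 would not welcome an incoming nitrogen. It also expected a cost from the enamine conjugation that the product gives up. For the geometry, the forecaster expected the new carbon-carbon bond to be about midscale in its formation. It expected the breaking carbon-nitrogen bond to be clearly stretched as well, since it thought the nitrogen could bridge with its lone pair. The forecaster concluded that the transition state should be central.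

Now I turn to the calculation, geometry before energy. The saddle point shows lengths of 2.02 Å for C5-C8 and 1.64 Å for N4-C1 and 1.52 Å for C5-N4 at the transition state. I set the two bonds of the nitrogen side by side: N4-C1 at the transition state, 1.64 Å, is longer than C5-N4, 1.52 Å.

Lengths alone leave open how much bonding there is. For that I need bond orders, and a convention: charges are IAO charges and bond orders are Wiberg bond orders in the IAO basis, at B3LYP-D3(BJ)/def2-SVP on the data set's geometries. The calculation gives a bond order of 0.49 for C5-C8 at the transition state, a bond order of 0.70 for N4-C1 and a bond order of 0.88 for C5-N4. For the former double bond it gives a bond order of 1.05 for C1-C8. On the share of change in each bond: C5-C8 has made 49% of its change in bond order, and C5-N4 has made 23% of its change in bond order. On the new bond to nitrogen: N4-C1 has made 69% of its change in bond order. On the whole ring: on average the three forming and breaking bonds stand at 47% of their change in bond order.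

I glance at the charges. The calculation puts a charge of 0.43 e on C1 and a charge of -0.51 e on C8.

Now the energies. The convention is this: energies are given in electronic energy at B3LYP-D3/TZVP in the gas phase, unless something else is named, and a barrier is counted from the separate reactants, each as the data set optimised it on its own. Bond orders and charges are ours, at B3LYP-D3(BJ)/def2-SVP on the geometries of the RGD1 data set; the energies are that set's own, at B3LYP-D3/TZVP; the set assigned the saddle point to this reaction with a trained classifier, and it reports no path followed from it at a DFT level. The calculation gives a barrier of 61.5 kcal/mol in electronic energy at B3LYP-D3/TZVP in the gas phase (above the separate reactants, each as the data set optimised it on its own). For the balance of the two sides it gives a reaction energy of -15.7 kcal/mol in electronic energy at B3LYP-D3/TZVP in the gas phase (between the molecules of the two sides, each as the data set optimised it on its own). For the back reaction it gives a reverse barrier in electronic energy at B3LYP-D3/TZVP in the gas phase (above the product as the data set optimised it on its own) that comes to 77.2 kcal/mol.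

The verdicts, item by item. On the barrier: the blind forecast of 44.0 kcal/mol for the barrier in electronic energy at B3LYP-D3/TZVP in the gas phase (above the separate reactants, each as the data set optimised it on its own) was 17.5 kcal/mol too low. On the new carbon-carbon bond: the blind forecast of 2.15 Å for C5-C8 at the transition state was 0.13 Å too long, which counts as a hit. On the breaking bond: the forecast of 2.00 Å for C5-N4 was 0.48 Å too long. On the position of the saddle point: the blind forecast that the transition state would be central holds: the saddle point is central.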